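Let us start with what the forecaster has on the board and what it lacks. It has the two drawn structures, `C[C:3](=[O:9])/[C:1](N)=[CH:4]/O` and `CC1=C(N)C(O)O1`, the list of bonds that change, and the level and medium asked for. It has no energy, no distance and no bond order from any calculation.

We read the drawing ourselves. O9 is the carbonyl oxygen on C3, C3 is joined to C1, which bears the amino group, and C1 is joined to C4, which bears the hydroxyl group. C4-O9 forms, so a ring of four atoms closes. In the drawn structures C3-O9 drops to a single bond, C1-C4 drops to a single bond, and C3-C1 rises to a double bond. With labels the step is `C[C:3](=[O:9])/[C:1](N)=[CH:4]/O>>C[C:3]1=[C:1](N)[CH:4](O)[O:9]1`.

Now the reasoning from the structures alone. The forecaster reasoned that the amino and hydroxyl groups feed electron density into the open conjugated chain, and that this delocalization would be given up once C4 becomes saturated. It reasoned that the small ring with a double bond inside it would add a further cost. The product was therefore expected to lie above the reactant, and the forecaster concluded that the transition state should look like the product. The new carbon-oxygen bond should then already be substantially made at the top, so the forecaster guessed a separation only moderately beyond an ordinary single bond. For the climb, the forecaster argued that closure would have to pay the barrier of the reverse opening plus the energy difference between the two ends. The donor groups were expected to add to that, while the hydroxyl group on C4 was thought to ease the pyramidalization of that carbon slightly.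

Then we turn to the calculation, geometry to begin with. At the saddle point the reacting atoms form the ring of four, and the calculation gives a C4-O9 distance of 1.94 Å at the transition state, against a C4-O9 distance of 1.48 Å at the product end of the path. A word on the bookkeeping: the charges are IAO charges and the bond orders are of Wiberg's kind, in the IAO basis, at B3LYP-D3(BJ)/def2-SVP. On that footing the calculation gives a C4-O9 bond order of 0.47 at the transition state, and C4-O9 has made 51% of its change in bond order. Around the rest of the ring we find a C3-O9 bond order of 1.29, a C3-C1 bond order of 1.48 and a C1-C4 bond order of 1.10. As for the course of the path, along the path the bonds change in one stage.

Next the energies, and their convention: barriers are counted from the minimum at the reactant end of the path; unless something else is named they are given in electronic energy, in the gas phase, at M06-2X/def2-TZVP//B3LYP-D3(BJ)/def2-SVP. The calculation gives a reaction energy of 27.8 kcal/mol in electronic energy between the minima at the two ends of the path at M06-2X/def2-TZVP//B3LYP-D3(BJ)/def2-SVP in the gas phase. For the height of the saddle point, on this one geometry the barrier in electronic energy above the minimum at the reactant end of the path in the gas phase comes to 44.5 kcal/mol at B3LYP-D3(BJ)/def2-SVP, 42.3 kcal/mol at ωB97M-V/def2-TZVP and 44.2 kcal/mol at M06-2X/def2-TZVP.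

We go through the guesses one by one. On the distance: the blind forecast of 1.95 Å for C4-O9 at the transition state came out 0.01 Å too long, which counts as a hit. On the place of the saddle point along the path: the blind forecast that the transition state would be late does not hold: the transition state is central. On the height: the blind forecast of 38.0 kcal/mol for the barrier in electronic energy above the minimum at the reactant end of the path at M06-2X/def2-TZVP//B3LYP-D3(BJ)/def2-SVP in the gas phase came out 6.2 kcal/mol too low.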